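`C/[N:5]=[C:7](\C(F)(F)F)[O:6][c:3]1cccc(-c2ccoc2)c1`

At the reactant end of the path, every atom stands bonded as drawn. A benzene ring carries two substituents: on the ring atom C3 sits O6, and a furan ring stands meta to C3. O6 links C3 to C7, a carbon with three neighbours: O6, a trifluoromethyl group and N5. C7 is double-bonded to N5, and N5 bears a methyl group. The step as drawn is `C/[N:5]=[C:7](\C(F)(F)F)[O:6][c:3]1cccc(-c2ccoc2)c1>>C[N:5]([C:7](C(F)(F)F)=[O:6])[c:3]1cccc(-c2ccoc2)c1`. The step drawn here, read from left to right, is a Chapman rearrangement.

On the right of the arrow, N5 holds three single bonds, to the methyl group, to C7 and to C3, and O6 is bonded to C7 alone. C3 has exchanged its oxygen for a nitrogen. C3-N5 forms and C3-O6 breaks. In the same step, O6-C7 rises to a double bond and C7-N5 drops to a single bond. The trifluoromethyl group stays on C7, the methyl group stays on N5, and the furan ring stays on the benzene ring. The drawing names these bonds; it leaves open what the change costs and where on the path the saddle point stands.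

Energies and bond orders enter from here on. The level is B3LYP-D3(BJ)/def2-SVP in the gas phase, the energies are given in electronic energy and a barrier is counted from the minimum at the reactant end of the path, unless something else is named. By bond order is meant the Wiberg bond order in the IAO basis.

Two bonds at C3 carry the story, C3-N5 and C3-O6. What do they measure on the climb? 1% of the way along the stretch of the path in which the bonds change, the electronic energy at B3LYP-D3(BJ)/def2-SVP in the gas phase lies 19.5 kcal/mol above the minimum at the reactant end of the path; C3-N5 measures 2.28 Å (bond order 0.05), C3-O6 measures 1.45 Å (0.91).

Next comes the saddle point between the two ends of the path. Where does the transition state lie? 44% of the stretch of the path in which the bonds change lies before the transition state. Judged by how far the bond changes have come at the transition state, 47% on average (under 40% early, over 60% late), the transition state is central; the per cent of the stretch says where it lies on the way, which is another measure.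

How high is that transition state? The calculation gives a 43.7 kcal/mol barrier in electronic energy above the minimum at the reactant end of the path at B3LYP-D3(BJ)/def2-SVP in the gas phase. Beside it stands a 45.1 kcal/mol barrier in electronic energy above the minimum at the reactant end of the path at ωB97M-V/def2-TZVP//B3LYP-D3(BJ)/def2-SVP in the gas phase. The path has a single stage.

Beyond the saddle point, the atoms to look at are again C3, N5 and O6. What do C3-N5 and C3-O6 measure on the way down? 97% of the way along the stretch of the path in which the bonds change, the electronic energy at B3LYP-D3(BJ)/def2-SVP in the gas phase lies 2.9 kcal/mol above the minimum at the reactant end of the path; C3-N5 measures 1.52 Å (bond order 0.93), C3-O6 measures 2.29 Å (0.03). The path goes on beyond the point at 97% of that stretch: the energy there is still 22.9 kcal/mol above the minimum at the product end of the path. The step has a reaction energy that comes to -20.0 kcal/mol in electronic energy between the minima at the two ends of the path at B3LYP-D3(BJ)/def2-SVP in the gas phase.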